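`CC(C)(C)O[C:9]1=[C:10](Cl)[C:3](=[O:4])[C:7](=[O:2])[O:5]1>>CC(C)(C)O[C:9]([C:10](Cl)=[C:3]=[O:4])=[O:5].[C-:7]#[O+:2]`

`CC(=O)c1ccc([C:9]2=[C:10](Cl)[C:3](=[O:4])[C:7](=[O:2])[O:5]2)cc1>>CC(=O)c1ccc([C:9]([C:10](Cl)=[C:3]=[O:4])=[O:5])cc1.[C-:7]#[O+:2]`

The pair shown is made of two reactions of a single class: from left to right as drawn, a loss of carbon monoxide from a furan-2,3-dione to an alpha-oxoketene each time.

The single change between the two reactions is the group on C9: a tert-butoxy group, joined through its oxygen, in the tert-butoxy member, and a 4-acetylphenyl group, joined through a ring carbon, in the 4-acetylphenyl member. On the left-hand side of each reaction stands one molecule with a five-membered ring of one oxygen and four carbons. On the right-hand side stand two molecules, an open-chain alpha-oxoketene and carbon monoxide. In both members the same bonds change. O5-C7 and C7-C3 break, the two ring bonds of C7, and C7 stands with O2 as carbon monoxide, its C7-O2 drawn as a triple bond. No new bond joins two atoms that were apart on the left-hand side. The new double bonds of the right-hand side lie in the open chain: C3-C10 rises to a double bond, giving the ketene unit with O4, and O5-C9 rises to a double bond, giving a carbonyl group. C10-C9 drops to a single bond. On the left-hand side the changed group sits on C9, the ring atom between O5 and C10. On the right-hand side it sits on C9 again, now the carbonyl carbon bonded to O5 and C10. On each side it stands directly on an atom whose bonds change. In the 4-acetylphenyl member the acetyl part lies across the phenyl ring from C9.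

Structures are not part of the comparison: reactants and products are the gas-phase ones in both media; lower means further towards the negative; at 1.0 kcal/mol or less apart, two reaction energies are too close to call; either member's reaction energy is a difference between the separate, relaxed molecules of the two sides: right-hand side less left-hand side; neither the kind of energy nor the level changes: each number is an electronic reaction energy at B3LYP-D3(BJ)/def2-SVP.

For the reaction energy in the gas phase the calculation returns 13.9 kcal/mol for the tert-butoxy member and 28.8 kcal/mol for the 4-acetylphenyl member; the difference comes to 14.9 kcal/mol, and the lower value belongs to the tert-butoxy member.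

In a conductor-like polarizable continuum model of acetonitrile the reaction energy of the tert-butoxy member is 17.6 kcal/mol and that of the 4-acetylphenyl member 30.7 kcal/mol, so that the tert-butoxy member lies 13.1 kcal/mol lower.

The difference, the 4-acetylphenyl member's reaction energy less the tert-butoxy member's, is what a formal exchange would cost or give: the 4-acetylphenyl member's reaction forwards together with the tert-butoxy member's backwards.

As the medium changes, the tert-butoxy member's reaction energy shifts by +3.7 kcal/mol, the 4-acetylphenyl member's by +1.9 kcal/mol; the difference between the two changes by 1.8 kcal/mol, from +14.9 kcal/mol to +13.1 kcal/mol.

From 235 reactions of this class 341 pairs were formed and counted: a reaction energy shifts by 1.7 kcal/mol in the median, a difference by 0.4 kcal/mol (sizes only); eight in ten differences change by 1.0 kcal/mol at most; a lower member can be named in the gas phase in 196 pairs: in the conductor-like model of acetonitrile the same member is lower in 185, the other in 1, and the call is too close in 10; that count includes this pair.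

Given a further pair from this class, take the difference in the conductor-like model of acetonitrile to be its value in the gas phase: within 1.0 kcal/mol of that value eight times out of ten; in 185 of the 196 ranked pairs the lower member stays the same; the 0.4 kcal/mol of a difference compares with 1.7 kcal/mol for a reaction energy on its own: at least double; the 1.0 kcal/mol reflects how the differences scatter, not how accurate the continuum model is.

This pair: a change of 1.8 kcal/mol in the difference, outside the 1.0 kcal/mol that covers eight pairs in ten; the ranking is the same both times: the tert-butoxy member lies lower in the gas phase and in the conductor-like model of acetonitrile.

How often such an estimate holds was counted on some computed cases of the class; for further cases it may hold less often.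

B3LYP-D3(BJ)/def2-SVP puts the gas-phase reaction energies too high: on the same geometries ωB97M-V/def2-TZVP gives +7.3 kcal/mol for the tert-butoxy member and +20.1 kcal/mol for the 4-acetylphenyl member.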